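One position varies in this series: the group held by the methylene carbon beside the alkyne. Four groups are tried there, 3-furyl, oxazol-2-yl, methoxycarbonyloxy and ethoxy, giving the alkynes `C#CCc1ccoc1`, `C#CCc1ncco1`, `C#CCOC(=O)OC` and `C#CCOCC`. Each alkyne meets the same second molecule, `C=[N+](C)[N-]C(=O)OC`. For the 3-furyl member the reaction, with its reacting atoms labelled, is `COC(=O)[N-:3][N+:6](C)=[CH2:1].c1cc(C[C:8]#[CH:9])co1>>COC(=O)[N:3]1[N:6](C)[CH2:1][C:8](Cc2ccoc2)=[CH:9]1`; the other three members carry the same labels on the same atoms.

In the drawing, C1 is the methylene end of the carbon-nitrogen double bond, N6 bears the methyl group and a positive formal charge, and N3 bears the methoxycarbonyl group and a negative formal charge. C8 is the inner alkyne carbon, joined to the varied side chain, and C9 is the terminal one. Two bonds form, C1-C8 and N3-C9, and they close a ring of C1, C8, C9, N3 and N6. C1-N6 drops to a single bond, C8-C9 goes from a triple bond to a double bond, and both nitrogens are neutral in the drawn product. Each product as drawn holds a five-membered ring with two adjacent nitrogens.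

The varied group sits one carbon away from C8, with the methylene between them, and none of the four groups is bonded directly to a reacting atom. The four fall into two pairs by the atom joined to that methylene. In the 3-furyl and oxazol-2-yl members this atom is a carbon of a five-membered ring; in the 3-furyl ring it has two carbon neighbours, and in the oxazol-2-yl ring it stands between the ring oxygen and the ring nitrogen. In the methoxycarbonyloxy and ethoxy members it is an oxygen, joined onward to a carbonyl carbon in the one and to an ethyl group in the other.

How high is the barrier for each member, which other quantity changes with it, and how far have the two new bonds come at the transition state? Here the level is ωB97M-V/def2-TZVP//B3LYP-D3(BJ)/def2-SVP in the gas phase, energies are told in electronic energy and a barrier is measured from the separated molecules, save where something else is named. For the two ring-bearing members, the barrier in electronic energy above the separated molecules at ωB97M-V/def2-TZVP//B3LYP-D3(BJ)/def2-SVP in the gas phase for the 3-furyl member, 6.0 kcal/mol, and that for the oxazol-2-yl member, 5.7 kcal/mol, are about the same. In the two oxygen-linked members, the barrier in electronic energy above the separated molecules at ωB97M-V/def2-TZVP//B3LYP-D3(BJ)/def2-SVP in the gas phase for the methoxycarbonyloxy member, 4.6 kcal/mol, and that for the ethoxy member, 4.7 kcal/mol, are about the same. Over all four members the calculation finds a range of 1.4 kcal/mol between the lowest and the highest value of the barrier in electronic energy above the separated molecules at ωB97M-V/def2-TZVP//B3LYP-D3(BJ)/def2-SVP in the gas phase in the series.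

Does the reaction energy change along with the barrier? All four reactions close the same ring, and the side chain on C8 is the one difference between the products. Across the four products, in rising order of the reaction energy in electronic energy between the separate, relaxed molecules of the two sides at ωB97M-V/def2-TZVP//B3LYP-D3(BJ)/def2-SVP in the gas phase: the methoxycarbonyloxy member, -70.3 kcal/mol; the ethoxy member, -68.4 kcal/mol, and the 3-furyl member, -68.3 kcal/mol, and the oxazol-2-yl member, -68.0 kcal/mol, about the same.

Next comes the geometry at the saddle point: how long are the two forming bonds there for each group? The optimised structures of the two ring-bearing members have lengths of 2.29 Å for C1-C8 and 2.23 Å for N3-C9 at the transition state of the 3-furyl member and lengths of 2.33 Å for C1-C8 and 2.21 Å for N3-C9 at the transition state of the oxazol-2-yl member. Those of the two oxygen-linked members have lengths of 2.30 Å for C1-C8 and 2.23 Å for N3-C9 at the transition state of the methoxycarbonyloxy member and lengths of 2.30 Å for C1-C8 and 2.23 Å for N3-C9 at the transition state of the ethoxy member.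

Lengths alone leave open how much of each bond's change has happened, and that is a question of bond order: by bond order is meant the Wiberg bond order in the IAO basis, at B3LYP-D3(BJ)/def2-SVP. For the two ring-bearing members, the two forming bonds have made 26% of their change in bond order on average at the transition state of the 3-furyl member, and the two forming bonds have made 26% of their change in bond order on average at the transition state of the oxazol-2-yl member. For the two oxygen-linked members, the two forming bonds have made 25% of their change in bond order on average at the transition state of the methoxycarbonyloxy member, and the two forming bonds have made 25% of their change in bond order on average at the transition state of the ethoxy member. As for the place of the saddle point on the path, the transition state is early in all four members.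

Which of the two new bonds has come further? C1-C8 and N3-C9 are about equally far along at the transition state of the 3-furyl member, and C1-C8 and N3-C9 are about equally far along at the transition state of the oxazol-2-yl member. In the two oxygen-linked members, at the transition state of the methoxycarbonyloxy member, C1-C8 and N3-C9 are about equally far along, and C1-C8 and N3-C9 are about equally far along at the transition state of the ethoxy member.

How evenly the two bonds change can also be put as a single figure for each member. The ring-bearing members receive a synchronicity of 0.93 at the transition state of the 3-furyl member and a synchronicity of 0.96 at the transition state of the oxazol-2-yl member. The oxygen-linked members receive a synchronicity of 0.92 at the transition state of the methoxycarbonyloxy member and a synchronicity of 0.94 at the transition state of the ethoxy member.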